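Question: how do the exo and endo paths of this cycloaddition compare in their barriers and at their transition states?

The reaction as drawn is `[CH2:7]=[NH+:9][CH2-:2].C[C:4](Oc1ccccc1)=[CH2:8]>>C[C@@:4]1(Oc2ccccc2)[CH2:2][NH:9][CH2:7][CH2:8]1`. The dipole is `[CH2:7]=[NH+:9][CH2-:2]`. Its two ends, C7 and C2, are methylene carbons, each bonded to N9 and otherwise only to hydrogen. Its middle atom N9 carries one hydrogen and a plus sign, and C2 carries the minus sign. The alkene is `C[C:4](Oc1ccccc1)=[CH2:8]`. Both of its substituents stand on C4: a methyl group, and a phenoxy group attached through its oxygen. The neighbouring carbon C8 is a methylene end with only hydrogens on it.

Two bonds form, C7-C8 and C2-C4. C7-N9 drops to a single bond, and C8-C4 drops to a single bond. Reading round the ring of the product `C[C@@:4]1(Oc2ccccc2)[CH2:2][NH:9][CH2:7][CH2:8]1` gives C4, C2, N9, C7 and C8, a ring of five atoms. In that ring C4 is a quaternary centre bearing the methyl group and the phenoxy oxygen, N9 is a neutral amine nitrogen with one hydrogen, and C2, C7 and C8 each keep two hydrogens. The methyl group and the phenoxy group stay attached to C4 throughout, as drawn.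

Where, then, do the two paths part? They make the same two bonds and lead to the same drawn product, and they differ by name alone: one is exo, the other endo. The reference group for these names is the methyl group on C4, taken against N9, the middle atom of the dipole. On both paths the reacting atoms form a ring of five atoms at the transition state.

The forecaster reasoned that the dipole should meet only a mild penalty in the endo arrangement because it has no substituent beyond the hydrogen on N9. The forecaster argued from the mistaken premise that this arrangement would bring the ether oxygen and the aromatic ring close to the dipole; as the paths are named here, endo turns the methyl group towards N9, and exo turns the phenoxy group that way. On that premise, the forecaster thought that the acidic hydrogen on N9 would be attracted to that oxygen and that the ring would be attracted to the cationic nitrogen. Such an electrostatic contact should be worth more than the mild penalty. On the same mistaken premise, the forecaster judged that the methyl group of the exo arrangement would gain nothing of the kind. The forecaster expected that the endo path would have the lower barrier.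

The setting, unless another is named: electronic energy, ωB97M-V/def2-TZVP//B3LYP-D3(BJ)/def2-SVP, the gas phase, with a barrier measured from the separated molecules. On the barriers themselves, the blind forecast that the endo path would have the lower barrier does not hold: the barrier in electronic energy above the separated molecules at ωB97M-V/def2-TZVP//B3LYP-D3(BJ)/def2-SVP in the gas phase on the exo path, 3.7 kcal/mol, and that on the endo path, 4.3 kcal/mol, are about the same. Comparing the two paths directly, the barrier in electronic energy above the separated molecules at ωB97M-V/def2-TZVP//B3LYP-D3(BJ)/def2-SVP in the gas phase of the endo path and that of the exo path lie 0.6 kcal/mol apart, which counts as about the same. The exo path and the endo path lie too close to name a winner.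

For the progress of the bonds, by bond order is meant the Wiberg bond order in the IAO basis, at B3LYP-D3(BJ)/def2-SVP. How far have C7-C8 and C2-C4 come on each path? The transition state is early in both paths. At the exo transition state, C2-C4 and C7-C8 are about equally far along. Turning to the endo path, C7-C8 and C2-C4 are about equally far along at the endo transition state. Setting the two transition states side by side, the two paths are about the same in the mean share of their change in bond order that the two forming bonds have made, the share of its change in bond order that C7-C8 has made, the share of its change in bond order that C2-C4 has made and the synchronicity, all at the transition state.

What remains is the energy of the step as a whole. The exo path has a reaction energy on the exo path of -70.1 kcal/mol in electronic energy between the separate, relaxed molecules of the two sides at ωB97M-V/def2-TZVP//B3LYP-D3(BJ)/def2-SVP in the gas phase. The endo path comes to a reaction energy on the endo path of -69.1 kcal/mol in electronic energy between the separate, relaxed molecules of the two sides at ωB97M-V/def2-TZVP//B3LYP-D3(BJ)/def2-SVP in the gas phase.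

A last comparison takes the barriers at the level of the geometries. The barrier in electronic energy above the separated molecules at B3LYP-D3(BJ)/def2-SVP in the gas phase on the exo path, 0.8 kcal/mol, and that on the endo path, 1.1 kcal/mol, are about the same.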